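`C/[CH:9]=[CH:4]/[CH2:8][O:1]/[CH:6]=[CH:7]/F>>C[C@H:9]([CH:4]=[CH2:8])[C@H:7](F)[CH:6]=[O:1]`

`C/[CH:9]=[CH:4]/[CH2:8][O:1]/[CH:6]=[CH:7]/C1CC1>>C[C@@H:9]([CH:4]=[CH2:8])[C@@H:7](C1CC1)[CH:6]=[O:1]`

As drawn, from left to right, either reaction is a Claisen-type [3,3]-sigmatropic rearrangement of an allyl vinyl or allyl aryl ether, sulfide or amine.

The backbone is the same in the fluoro member and the cyclopropyl member. Each is an open-chain ether whose oxygen, O1, carries two carbon arms. One arm is the allyl part: the methylene carbon C8 is bonded to O1 and to C4, and C4 is double-bonded to C9, which bears a methyl group. The other arm is the vinyl part: C6 is bonded to O1 and double-bonded to C7. In each reaction C7-C9 forms, joining the two ends of the chain, and O1-C8 breaks. C6-O1 rises to a double bond, C8-C4 rises to a double bond, C7-C6 drops to a single bond and C4-C9 drops to a single bond. The one group that differs sits on C7, an atom that gains a bond: the fluoro member has a fluorine there, the cyclopropyl member a three-membered carbon ring joined through one of its carbons. Each product is an open-chain aldehyde with C6 as its carbonyl carbon, the varied group on the neighbouring C7, and a methyl group and a terminal vinyl group on C9.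

For either member a barrier is the height above the reactant at its lowest located minimum; which barrier is the lower is said only for gaps over 1.0 kcal/mol; the barriers are given in electronic energy, in the gas phase; the geometries come from B3LYP-D3(BJ)/def2-SVP for both levels.

For the fluoro member the barrier at B3LYP-D3(BJ)/def2-SVP is 22.8 kcal/mol, for the cyclopropyl member it is 25.0 kcal/mol: the fluoro member has the lower barrier, by 2.2 kcal/mol.

At ωB97M-V/def2-TZVP the calculation gives 28.4 kcal/mol for the fluoro member and 30.9 kcal/mol for the cyclopropyl member: the two lie 2.5 kcal/mol apart, and the fluoro member has the lower barrier.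

The fluoro member's barrier moves by +5.6 kcal/mol from B3LYP-D3(BJ)/def2-SVP to ωB97M-V/def2-TZVP, the cyclopropyl member's by +5.9 kcal/mol; the gap between the two, counted as the cyclopropyl member's barrier less the fluoro member's, changes from +2.2 kcal/mol to +2.5 kcal/mol, by 0.3 kcal/mol.

Taking the counted pairs of the class together, 1,459 pairs of 1,490 reactions, the same change of level moves a barrier by 6.2 kcal/mol in the median and a pair's gap by 0.5 kcal/mol, sizes without sign; eight of ten gaps move by 1.1 kcal/mol or less; of the 841 pairs whose gap is called at B3LYP-D3(BJ)/def2-SVP, the order at ωB97M-V/def2-TZVP is the same in 701, the reverse in 2 and too close to call in 138; this pair is one of those counted.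

When a further pair of the class is taken up, the gap at ωB97M-V/def2-TZVP is usually found within 1.1 kcal/mol of the gap at B3LYP-D3(BJ)/def2-SVP; against a gap's 0.5 kcal/mol, a barrier's own median move is 6.2 kcal/mol: twice as much or more; how true either level is lies outside these numbers.

This pair's own move of the gap, 0.3 kcal/mol, lies within the 1.1 kcal/mol that covers eight cases of ten; and the order stands: the lower barrier is the fluoro member's at B3LYP-D3(BJ)/def2-SVP and at ωB97M-V/def2-TZVP.

How often such an estimate holds was counted on some computed cases of the class; for further cases it may hold less often.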